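The bonds come first, and only the drawing can name them: `[N-:3]=[N+:8]=[O:9].CC(=O)c1ccc(C[C:5]#[CH:6])cc1>>CC(=O)c1ccc(C[c:5]2[o:9][n:8][n:3][cH:6]2)cc1`. Two bonds have to be made, O9-C5 and N3-C6, and the drawing shows none that has to break outright. O9 ends up on C5, the alkyne carbon that carries the methylene group, and N3 ends up on the terminal carbon C6. C5-C6 is drawn as a triple bond on the left and stands in a ring of five atoms on the right; O9-N8 and N8-N3 belong to that ring as well. The step drawn here, read from left to right, is a 1,3-dipolar cycloaddition of nitrous oxide to an alkyne.

What has to be known before anyone quotes "the barrier"? Which kind of energy is meant, and how high does the saddle point stand in each kind? For a first number, here the level is ωB97M-V/def2-TZVP//B3LYP-D3(BJ)/def2-SVP in the gas phase, energies are told in electronic energy and a barrier is measured from the complex of the two partners, save where something else is named. The saddle point carries a 31.9 kcal/mol barrier above the complex of the two partners, in electronic energy at ωB97M-V/def2-TZVP//B3LYP-D3(BJ)/def2-SVP in the gas phase.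

Does the vibrational ground state change that figure? Counted with its zero-point term, the step has a 32.1 kcal/mol barrier above the complex of the two partners, in electronic energy with zero-point energy at ωB97M-V/def2-TZVP//B3LYP-D3(BJ)/def2-SVP in the gas phase. And the thermal terms? Going from electronic energy to enthalpy at B3LYP-D3(BJ)/def2-SVP in the gas phase moves the barrier, counted from the complex of the two partners, by 1.0 kcal/mol: the two values count as about the same. The step itself stands at a 30.9 kcal/mol barrier above the complex of the two partners, in enthalpy at ωB97M-V/def2-TZVP//B3LYP-D3(BJ)/def2-SVP in the gas phase.

Free energy is the next thing to ask about. The harmonic treatment brings a 34.3 kcal/mol barrier above the complex of the two partners, in free energy (harmonic, 1 atm) at ωB97M-V/def2-TZVP//B3LYP-D3(BJ)/def2-SVP in the gas phase. What happens once the low modes are handled differently? Treated after Grimme, they give a 33.4 kcal/mol barrier above the complex of the two partners, in free energy (low modes after Grimme, 1 atm) at ωB97M-V/def2-TZVP//B3LYP-D3(BJ)/def2-SVP in the gas phase.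

One choice remains open. A standard state is the fixed reference at which each species enters a free energy, a pressure for a gas and a molar concentration for a dissolved species. On the molar scale, the harmonic treatment brings a 34.3 kcal/mol barrier above the complex of the two partners, in free energy (harmonic, 1 M) at ωB97M-V/def2-TZVP//B3LYP-D3(BJ)/def2-SVP in the gas phase. On that same scale, the Grimme treatment brings a 33.4 kcal/mol barrier above the complex of the two partners, in free energy (low modes after Grimme, 1 M) at ωB97M-V/def2-TZVP//B3LYP-D3(BJ)/def2-SVP in the gas phase.

Where does the step lead? The path has a reaction energy of -41.1 kcal/mol between the minima at the two ends of the path, in electronic energy at B3LYP-D3(BJ)/def2-SVP in the gas phase. The same path carries a reaction energy of -42.6 kcal/mol between the minima at the two ends of the path, in electronic energy at ωB97M-V/def2-TZVP//B3LYP-D3(BJ)/def2-SVP in the gas phase.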